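Look at `C/C=C(/C)NC(C)N` and ask yourself what the forecaster asked on first seeing it: what kind of event moves a methyl group along this chain? The forecaster pictured the methyl travelling as a cation toward the alkene end. It reasoned that the electrons of the old bond would stay on the carbon left behind. To the forecaster that carbon would carry a negative charge with nothing to steady it apart from the positive nitrogen next to it.

Let us fix the atoms as drawn. In the labelled form, `C/[CH:8]=[C:7](/C)[NH:1][CH:4](N)[CH3:9]`, the methyl carbon C9 sits on C4, and C4 also bears an amino group and N1. N1 is joined to C7, and C7 is double-bonded to C8. The bond C4-C9 breaks. The bond C9-C8 forms. The product `C[CH:8](/[C:7](C)=[NH+:1]/[CH-:4]N)[CH3:9]` is drawn with a positive charge on N1 and a negative charge on C4.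

What did the forecaster make of the energy? The forecaster thought that a charge-separated product without solvent should lie high above the neutral starting material. It reasoned that an unassisted alkyl shift of this kind should carry a very large barrier, and it committed to a value on that reasoning. The forecaster argued that the transition state should come late on the path, since the step was expected to cost so much energy. The forecaster expected both partial bonds to be long, and it expected the new bond to be the shorter of the two.

Now for the geometry of the saddle point. You start from a C4-C9 distance of 1.53 Å at the reactant end of the path. The optimised saddle point has a C4-C9 distance of 2.68 Å at the transition state. For this breaking bond, the forecast of 2.35 Å for C4-C9 is 0.33 Å shorter than the calculated value. What about the other side of the methyl group? The same structure shows a C9-C8 distance of 2.33 Å. The forecast of 2.15 Å for C9-C8 is 0.18 Å shorter than the calculated value. At the far end of the path the new bond settles at a C9-C8 distance of 1.54 Å at the product end of the path.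

How far has each bond come in electronic terms? A word on definitions is needed here: bond orders are Wiberg bond orders in the IAO basis and charges are IAO charges, at B3LYP-D3(BJ)/def2-SVP. In the calculation you find C4-C9 with a bond order of 0.27 at the transition state and C9-C8 with a bond order of 0.38. Put on a scale of progress, C4-C9 has covered 75% of the way to its product bond order, while C9-C8 has covered 38% of the way to its product bond order. The chain between the two carbons responds as well, with C4-N1 with a bond order of 1.34 and C7-C8 with a bond order of 1.52, while N1-C7 rises to a double bond in the drawn product. You can also average the two main events: on average the two forming and breaking bonds stand at 56% of their change in bond order. On the place of the saddle point along the path, the blind forecast that the transition state would be late does not hold: the saddle point is central.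

Where does the charge on the migrating carbon stand? The methyl carbon begins with a charge of -0.40 e on C9 at the reactant end of the path and carries a charge of -0.65 e on C9 at the transition state. On this measure the guess that the methyl would travel as a cation does not hold: C9 becomes more negative.

That leaves the energies, and you need the convention for them: barriers are counted from the minimum at the reactant end of the path; unless something else is named they are given in electronic energy, in the gas phase, at ωB97M-V/def2-TZVP//B3LYP-D3(BJ)/def2-SVP. Across the whole step the computed result is a reaction energy of 35.3 kcal/mol in electronic energy between the minima at the two ends of the path at ωB97M-V/def2-TZVP//B3LYP-D3(BJ)/def2-SVP in the gas phase. How high is the climb at the level of the geometry itself? There the calculation gives an 89.2 kcal/mol barrier in electronic energy above the minimum at the reactant end of the path at B3LYP-D3(BJ)/def2-SVP in the gas phase. A second functional yields a 96.1 kcal/mol barrier in electronic energy above the minimum at the reactant end of the path at M06-2X/def2-TZVP//B3LYP-D3(BJ)/def2-SVP in the gas phase. The reference value is a 96.2 kcal/mol barrier in electronic energy above the minimum at the reactant end of the path at ωB97M-V/def2-TZVP//B3LYP-D3(BJ)/def2-SVP in the gas phase. Set against this number, the blind forecast of 76.0 kcal/mol for the barrier in electronic energy above the minimum at the reactant end of the path at ωB97M-V/def2-TZVP//B3LYP-D3(BJ)/def2-SVP in the gas phase lies 20.2 kcal/mol under the calculated value.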